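`C[C-:7](O)/[NH+:1]=[CH:3]\N.[CH4:6]`

Read from the drawing, C7 carries a methyl group and a hydroxyl group beside its formal negative charge, N1 next to it carries one hydrogen and the formal positive charge, and C3, joined to N1 by a double bond, carries one hydrogen and an amino group: `C[C-:7](O)/[NH+:1]=[CH:3]\N.[CH4:6]>>C[C:7](O)([NH:1][CH2:3]N)[CH3:6]`. The bonds that change in this step: a carbon-carbon bond forms, a carbon-hydrogen bond forms, a carbon-hydrogen bond breaks and a carbon-nitrogen double bond becomes a single bond; the members of its class, steps that start from two molecules, drawn from a public data set and recomputed here, share this pattern. Of a structure only the changing bonds, and which of them have an atom in common, decide on membership; 10 non-hydrogen atoms is the largest member's size.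

The charge-bearing molecule, `C[C-:7](O)/[NH+:1]=[CH:3]\N`, is neutral overall, with N1 standing between the two carbons that react, C7 and C3. Its partner, `[CH4:6]`, is methane: one carbon, C6, with four hydrogens, among them H6, the one that reacts. In this step methane is cut at a single bond: C6-H6 breaks. The two fragments end up on different carbons of the charge-bearing molecule, one on either side of N1. C6, as a methyl carbon, is bound to C7 through the new bond C7-C6, and the former H6 is bound to C3 through the new bond C3-H6. C3-N1 drops to a single bond, and the formal charges on C7 and N1 are gone from the drawing. In the product, `C[C:7]([CH3:6])(O)[NH:1][CH2:3]N`, C7 bears two methyl groups, the hydroxyl group and N1, while C3 is a methylene carbon that bears N1 and the amino group.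

The two barriers are taken from the separated molecules; one level serves throughout, B3LYP-D3(BJ)/def2-SVP, for geometries and harmonic frequencies too; free energies are for ideal gases at 1 atm each, 298.15 K; in this class two molecules meet at the saddle point. A Gibbs free energy of activation adds to the electronic barrier the changes in zero-point energy, thermal enthalpy and, times minus the temperature, entropy. This step's barrier: 31.0 kcal/mol in electronic energy, 39.0 kcal/mol in free energy; the correction is +8.0 kcal/mol. The entropy term alone comes to +9.9 kcal/mol: at the saddle point two molecules move as one unit, and free motion has turned into vibration. 64 steps counted for the class: a median correction of +9.7 kcal/mol, four in five between +8.0 kcal/mol and +11.4 kcal/mol; this step's correction lies at the lower end of that range. On a further step of the class add 9.7 kcal/mol to the electronic barrier and keep a margin of 1.7 kcal/mol: that held in at least four of five counted steps. Applied here the rule yields 40.7 kcal/mol, the calculation 39.0 kcal/mol; that leaves 1.7 kcal/mol, which is inside the margin.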